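`c1ccc(-c2c(/[NH+:5]=[C:6](\C)c3ccc(cc3)F)nc(C(NC)=O)cc2)c(Cl)c1.[c:9]1([nH:1]cc[cH:8]1)C.c1cc(ccc1)OP(Oc1ccccc1)(=O)[O-]`

The forecaster judged C6 of the substrate to be only a moderately reactive electrophile in this step: `c1ccc(-c2c(/[NH+:5]=[C:6](\C)c3ccc(cc3)F)nc(C(NC)=O)cc2)c(Cl)c1.[c:9]1([nH:1]cc[cH:8]1)C.c1cc(ccc1)OP(Oc1ccccc1)(=O)[O-]>>c1cccc(-c2ccc(nc2[NH:5][C@:6](c2ccc(cc2)F)([C@@H:8]2[C:9](C)=[NH+:1]C=C2)C)C(=O)NC)c1Cl.c1(ccccc1)OP([O-])(Oc1ccccc1)=O`. The drawing shows an addition of an indole or pyrrole to an iminium ion, with a phosphate beside both. As drawn, C6 carries a methyl group and a fluorophenyl ring and is doubly bonded to N5, which bears the positive charge. In the pyrrole, C8 is the ring carbon beside C9, and C9 bears the methyl group and is bonded to N1. The bond C6-C8 forms, N5-C6 becomes single, C8-C9 becomes single, and C9-N1 rises to a double bond, so the positive charge of the product stands on N1. The diphenyl phosphate appears unchanged on both sides.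

The forecaster thought that the fluorophenyl ring would donate some electron density into the cation. The pyridine ring on N5 should raise the electrophilicity of C6, but it should also make the cation a strong acid. The forecaster assumed that the phosphate would share the N5 proton strongly, and that this would neutralise much of the cationic character. Attack through C8 was thought to be costly for the pyrrole ring, and C8 should be less nucleophilic than the carbon next to nitrogen. The methyl group on C9 should stabilise the cation developing at C9 and N1, while the phosphate paired through the N1 proton should soften the charge separation. The forecaster reasoned that a product of high energy should give a fairly late transition state, but that cationic additions of this kind should keep the forming bond long. From these arguments the forecaster guessed one value for the barrier and one for C6-C8 in the transition state.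

The source of both energies and geometries is OrbMol v2, which is a neural network potential. Energies are gas-phase electronic energy, measured from the starting minimum, where nothing else is named; at the reactant end the molecules form one complex. For this step the calculation arrives at a barrier that comes to 16.8 kcal/mol. The blind guess of 14.0 kcal/mol for the barrier lies 2.8 kcal/mol under the calculated value. The computed step also carries a reaction energy of 11.9 kcal/mol from start to end of the path, the products lying together as an ion pair. Wiberg bond orders are those of GFN2-xTB. Around C6, the optimised structure shows a bond order of 0.49 for C6-C8 at the saddle and a bond order of 1.23 for N5-C6. Inside the pyrrole ring stand a bond order of 1.19 for C8-C9 and a bond order of 1.46 for C9-N1. The new bond itself appears in the computed geometries with C6-C8 of length 1.60 Å at the product end and C6-C8 measuring 1.94 Å in the transition state. The guess of 2.10 Å for C6-C8 is 0.16 Å longer than the calculated value. The barrier rests on a single starting conformer. The potential was fitted to ωB97M-V/def2-TZVPD. The energy of the saddle point was raised by four tenths of a kcal/mol, to agree with DFT on similar steps.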